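In `C=CC[N+:6](=[CH2:1])[O-:7].CO[C:8](C)=[CH2:2]>>C=CC[N:6]1[CH2:1][CH2:2][C@@:8](C)(OC)[O:7]1` the bonds to be made are C1-C2 and O7-C8, while C1-N6 drops to a single bond and C2-C8 drops to a single bond. As drawn, from left to right, this step is a 1,3-dipolar cycloaddition of a nitrone to an alkene.

The nitrone `C=CC[N+:6](=[CH2:1])[O-:7]` offers a chain of three atoms, C1, N6 and O7. C1 is a methylene end, joined to N6 by a double bond. N6 carries the formal positive charge, and O7, bonded to N6 alone, carries the formal negative charge. The one substituent on this chain beyond its hydrogens is the allyl group on N6. The carbon-carbon double bond of that allyl group stands apart from the reacting atoms and is drawn the same on both sides of the arrow.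

The alkene `[CH2:2]=[C:8](C)OC` has a methylene end of its own at C2. Its other alkene carbon, C8, carries a methyl group and a methoxy group, and an oxygen atom therefore sits directly on a reacting carbon before any new bond exists.

C1-C2 forms between the two methylene ends. O7-C8 forms between the nitrone oxygen and the carbon with the methyl and methoxy groups. The product `C=CC[N:6]1[CH2:1][CH2:2][C@@:8](C)(OC)[O:7]1` is a saturated ring of five atoms, which runs N6, C1, C2, C8, O7 and back to N6. N6 and O7 are neighbours in this ring as they were in the nitrone, joined by a single bond as drawn, and the product is drawn with a formal charge on neither atom. N6 now holds C1, O7 and the allyl group, all through single bonds. C8 now holds four groups: C2, O7, the methyl group and the methoxy group. It thus bears two oxygen atoms, and it is drawn with a defined configuration. C1 and C2 are both ring methylene groups in the product.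

At the transition state the reacting atoms form a ring of five atoms, and its shape is exo. Endo and exo go by the alkene's methyl group here, and not by its ether group.

How far a bond has come means the share that it has made of its change in Wiberg bond order between the path's two ends; energies are electronic, at B3LYP-D3(BJ)/def2-SVP, in the gas phase, counted from the complex of the two partners. 13.2 kcal/mol up to the saddle point, -28.2 kcal/mol from end to end of the path. The saddle point has C1-C2 at 2.15 Å (bond order 0.40) and O7-C8 at 2.30 Å (bond order 0.24). On the mean the two forming bonds have come 33% of their way at the saddle point; the 415 steps of its class computed alike show a median of 39%, eight of ten between 30% and 42%: this step lies inside that span. Of these steps the half with a reaction energy of -20.9 kcal/mol or under has its saddle points at a median of 37%, the other half at 41%: in this class the bonds have come less far at the saddle points of the more downhill steps; this step is of the more downhill half. Beside two other classes computed alike, from the most downhill on, each with its median reaction energy and the median of how far the bonds have come at its saddle points: a 1,3-dipolar cycloaddition of a nitrile sulfide to an alkene, 410 steps: -33.6 kcal/mol, 27%; this step's class, 415 steps: -20.9 kcal/mol, 39%; a 1,3-shift of a silyl group from nitrogen to oxygen, 46 steps: +9.2 kcal/mol, 51%. Within 9 points of the median of this step's class: there lie eight of ten or more of its steps, and so much a next step of the class has to allow for; less far the more downhill that next step is. At the more reliable ωB97M-V/def2-TZVP the median reaction energy for the 1,3-dipolar cycloaddition of a nitrile sulfide to an alkene would be about -44 kcal/mol in place of -33.6 kcal/mol.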